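Student: I have a sulfine and an aryl alkyne here; which bonds change between them, and what barrier do I give the step?

Tutor: Let us begin with the groups on the reacting atoms, as the drawing has them: `C[C:3](C)=[S+:7][O-:1].CC(=O)c1ccc([C:6]#[CH:5])cc1>>CC(=O)c1ccc([C:6]2=[CH:5][C:3](C)(C)[S:7][O:1]2)cc1`.

As drawn, from left to right, this step is a 1,3-dipolar cycloaddition of a sulfine (a thiocarbonyl oxide) to an alkyne.

Take the sulfine, `C[C:3](C)=[S+:7][O-:1]`, which supplies a chain of three reacting atoms. C3, at one end, carries two methyl groups and is drawn with a double bond to S7. S7, in the middle, carries a formal positive charge and is drawn with a single bond to O1. O1, at the other end, carries a formal negative charge. The alkyne, `CC(=O)c1ccc([C:6]#[CH:5])cc1`, supplies the other two reacting atoms, joined by a triple bond. C5 is the terminal carbon and carries a hydrogen. C6 carries a benzene ring, and the ring position opposite C6 holds an acetyl group.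

Now pair the ends of the chain with the alkyne carbons. Two bonds form: C3-C5 joins the carbon with the two methyl groups to the carbon with the hydrogen, and O1-C6 joins the oxygen to the carbon with the benzene ring. C3-S7 drops to a single bond. C5-C6 drops to a double bond. At the saddle point, C3, S7, O1, C6 and C5 form a ring of five atoms.

The product, `CC(=O)c1ccc([C:6]2=[CH:5][C:3](C)(C)[S:7][O:1]2)cc1`, holds a new ring of five atoms: three carbons, one sulfur and one oxygen. The formal charges are gone. C3 now bears its two methyl groups, C5 and S7 as neighbours, C5 keeps its hydrogen, and C6 bears O1 and the benzene ring.

Both barriers count from the separated molecules, at B3LYP-D3(BJ)/def2-SVP, with geometries and harmonic frequencies of that level, as ideal gases at 298.15 K and 1 atm each; in this class two molecules meet at the saddle point.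

A Gibbs free energy of activation adds to the electronic barrier the changes in zero-point energy, thermal enthalpy and, times minus the temperature, entropy.

In electronic energy 12.6 kcal/mol, in free energy 25.6 kcal/mol: this reaction's correction comes to +13.0 kcal/mol.

By itself the entropy term is +12.7 kcal/mol: two molecules that moved freely are one unit at the saddle point, and that motion is now vibration.

615 reactions counted for the class: a median correction of +13.8 kcal/mol, four in five between +12.6 kcal/mol and +15.3 kcal/mol; here it lies inside that range.

Adding 13.8 kcal/mol to the electronic barrier of each of these reactions gave the one in free energy to within 1.5 kcal/mol in at least four cases in five: the margin to keep.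

This reaction's own sum, 26.4 kcal/mol, misses the computed 25.6 kcal/mol by 0.8 kcal/mol: inside the margin. This step's electronic barrier is better taken from ωB97M-V/def2-TZVP, which on the same geometries gives 23.4 kcal/mol.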